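What sits on the reacting atoms as drawn? The step is `[CH:6]#[N+:1][O-:8].COC(=O)[C:3]#[C:7]C(F)(F)F>>COC(=O)[c:3]1[o:8][n:1][cH:6][c:7]1C(F)(F)F`.

The step drawn here, read from left to right, is a 1,3-dipolar cycloaddition of a nitrile oxide to an alkyne.

The nitrile oxide `[CH:6]#[N+:1][O-:8]` is a chain of three reacting atoms: C6, N1 and O8. C6 carries one hydrogen and is joined to N1 by a triple bond. N1 carries the formal positive charge and O8 the formal negative charge. In the alkyne `COC(=O)[C:3]#[C:7]C(F)(F)F`, C3 and C7 share a triple bond. C3 carries a methyl ester group, attached through its carbonyl carbon, and C7 carries a trifluoromethyl group. Each alkyne carbon therefore bears one substituent, and the two substituents differ.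

Which end of the chain meets which alkyne carbon? The labels settle this. C6-C7 forms, joining the hydrogen-bearing carbon to the carbon with the trifluoromethyl group. O8-C3 forms, joining the oxygen to the carbon with the ester group. These are the two new bonds of the step.

What becomes of the triple bonds? With the product written in localised bonds, C6-N1 drops to a double bond and C7-C3 drops to a double bond. N1 and O8 stay joined to each other.

Which atoms take part at the saddle point? There the reacting atoms form a ring of five atoms, with the order around it being C6, C7, C3, O8, N1.

What is new in the product `COC(=O)[c:3]1[o:8][n:1][cH:6][c:7]1C(F)(F)F`? It has a closed ring and no formal charges. C3 now bears the ester group and O8, C7 bears the trifluoromethyl group and C6, and the hydrogen remains on C6.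

Electronic energies in the gas phase, barriers from the separated molecules; both levels on geometries from B3LYP-D3(BJ)/def2-SVP.

+2.6 kcal/mol: by so much this step's barrier moves from B3LYP-D3(BJ)/def2-SVP, 6.4 kcal/mol, to B3LYP-D3(BJ)/def2-TZVP, 9.0 kcal/mol.

That move has a median of +2.8 kcal/mol in its class (111 steps computed alike) and runs from +2.2 kcal/mol to +3.8 kcal/mol in eight of ten: this step lies inside that span.

In eight of ten or more of these steps the class's median, added to the barrier at B3LYP-D3(BJ)/def2-SVP, gave the barrier at B3LYP-D3(BJ)/def2-TZVP to within 1.0 kcal/mol: on a next step of the class computed alike allow for that much.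

This step's own sum, 9.2 kcal/mol, misses its barrier at B3LYP-D3(BJ)/def2-TZVP by 0.2 kcal/mol: within the allowance; taken as it is, the barrier at B3LYP-D3(BJ)/def2-SVP misses that at B3LYP-D3(BJ)/def2-TZVP by 2.6 kcal/mol; this step is one of the 111 steps counted.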